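`[CH:6]#[N+:1][CH2-:4].N#CC[CH:3]=[CH2:9]>>N#CC[C@H:3]1[CH:6]=[N:1][CH2:4][CH2:9]1`

`[CH:6]#[N+:1][CH2-:4].CC(=O)O[CH:3]=[CH2:9]>>CC(=O)O[C@@H:3]1[CH:6]=[N:1][CH2:4][CH2:9]1`

The pair shown is made of two reactions of a single class: each time, from left to right as drawn, a 1,3-dipolar cycloaddition of a nitrile ylide to an alkene.

The cyanomethyl member and the acetoxy member share one partner on the left-hand side, the nitrile ylide `[CH:6]#[N+:1][CH2-:4]`, with C6 at its terminal carbon, N1 in the middle and the methylene end C4. The other partner is a terminal alkene with the double bond C3-C9: `N#CC[CH:3]=[CH2:9]` in the cyanomethyl member, `CC(=O)O[CH:3]=[CH2:9]` in the acetoxy member. The right-hand side of each reaction is one neutral molecule with a five-membered ring that contains one nitrogen atom: `N#CC[C@H:3]1[CH:6]=[N:1][CH2:4][CH2:9]1` and `CC(=O)O[C@@H:3]1[CH:6]=[N:1][CH2:4][CH2:9]1`. In both reactions C6-C3 and C4-C9 are new bonds, and no bond between two atoms is gone. C3-C9 drops to a single bond. The carbon-nitrogen triple bond of the ylide stands as a double bond on the right-hand side. The one group that is changed is the substituent on C3: a cyanomethyl group in the cyanomethyl member, an acetoxy group, joined through its oxygen, in the acetoxy member. On each side this group sits directly on C3, an atom whose bonds change.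

Two reaction energies within 1.0 kcal/mol of each other are too close to call; otherwise the more negative one is named as the lower; right-hand side less left-hand side, taken between the separate, relaxed molecules of the two sides: that is either member's reaction energy; the same structures, those optimised in the gas phase, are used in both media; the four reaction energies are electronic energies, computed at B3LYP-D3(BJ)/def2-SVP. In the gas phase the reaction energy of the cyanomethyl member is -70.5 kcal/mol and that of the acetoxy member -69.3 kcal/mol, so that the cyanomethyl member lies 1.2 kcal/mol lower. In a conductor-like polarizable continuum model of toluene the cyanomethyl member shows a reaction energy of -70.5 kcal/mol, the acetoxy member one of -69.1 kcal/mol; the difference comes to 1.4 kcal/mol, and the lower value belongs to the cyanomethyl member. The difference, the acetoxy member's reaction energy less the cyanomethyl member's, is what a formal exchange would cost or give: the acetoxy member's reaction forwards together with the cyanomethyl member's backwards. Putting the conductor-like model of toluene in place of the gas phase shifts the cyanomethyl member's reaction energy by 0.0 kcal/mol and the acetoxy member's by +0.2 kcal/mol; the difference was +1.2 kcal/mol and becomes +1.4 kcal/mol: a change of 0.2 kcal/mol. From 315 reactions of this class 328 pairs were formed and counted: signs aside, the median is 0.3 kcal/mol for a reaction energy's shift and 0.2 kcal/mol for a difference's change, and 0.3 kcal/mol bounds the change in eight pairs out of ten; of 225 pairs with a lower member in the gas phase, that member is still the lower in the conductor-like model of toluene in 220, the other one in none, and the call is too close in 5; the pairs counted for the class include this pair. Looking ahead to the next pair of this class, the difference in the gas phase serves as the estimate in the conductor-like model of toluene, to within 0.3 kcal/mol eight times out of ten; the ranking is kept in 220 of 225 ranked pairs; single reaction energies are shifted more, but less than twice as much: 0.3 kcal/mol against 0.2 kcal/mol in the median; the counts compare one setting with the other and give no verdict on the continuum model. Carried over unchanged, this pair's difference would be off by 0.2 kcal/mol, within the 0.3 kcal/mol allowed; the cyanomethyl member stays the lower member, in the gas phase and in the conductor-like model of toluene.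

How often such an estimate holds was counted on some computed cases of the class; for further cases it may hold less often.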